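On seeing `C=[C:3]([O:5][C:9](=C)C)[N:4](C)O`, the forecaster pictured a four-centre rearrangement. The drawn structures show what has to happen. C3 carries a terminal methylene group, the oxygen O5 and the nitrogen N4. O5 is joined to C9, a trigonal carbon with a methyl group and a methylene group of its own. N4 bears a methyl group and a hydroxyl group. On the way to `C=[C:9](C)[N:4](C)O` and `C=[C:3]=[O:5]`, N4-C9 forms, C9-O5 breaks and N4-C3 breaks. The isopropenyl group thereby moves from oxygen to nitrogen, and C3 leaves with O5 and its methylene group as the second product. The reacting atoms N4, C3, O5 and C9 close a ring of four atoms at the transition state.

The forecaster reasoned that so small a ring would allow only poor orbital overlap and would put the barrier above that of a six-centre shift. It thought that attack of nitrogen on a trigonal carbon would be a reluctant event, and it thought that the hydroxyl group on N4 would drain the lone pair needed for that attack. Against this, the forecaster argued that the expelled fragment would be a stable cumulene and that the nitrogen lone pair would conjugate with the double bond of the other product. The forecaster concluded that the thermodynamic push would partly offset the cost of the ring. For the geometry, it expected all three bond changes to be advanced but incomplete. The carbon-oxygen bond to C9 was expected to be strongly stretched. The forecaster thought that the bond from nitrogen to C3 would be stretched somewhat less, because the lone pair would still communicate with the developing cumulene carbon. Its guess for the position of the saddle point on the path was central.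

The geometry comes before the energy. The bond to the migrating carbon starts with C9-O5 at 1.38 Å at the reactant end of the path, and the optimised saddle point has C9-O5 at 1.80 Å at the transition state. For this distance, the forecast of 1.95 Å for C9-O5 came out 0.15 Å too long, which counts as a hit. The other breaking bond begins with N4-C3 at 1.40 Å at the reactant end of the path, and the saddle point shows N4-C3 at 1.49 Å at the transition state. The forecast of 1.88 Å for N4-C3 came out 0.39 Å too long. The new bond appears with N4-C9 at 1.68 Å, against N4-C9 at 1.41 Å at the product end of the path.

How far has each bond come at this point? Here charges are IAO charges and bond orders are Wiberg bond orders in the IAO basis, at B3LYP-D3(BJ)/def2-SVP. In these terms, N4-C9 has made 62% of its change in bond order at the transition state, and C9-O5 has made 53% of its change in bond order. By contrast, N4-C3 has made 19% of its change in bond order. As to the sequence, along the path N4-C3 lags behind C9-O5, and along the path N4-C9 changes before N4-C3. The motion across the saddle point has a single imaginary frequency of 520i cm-1, and C9-O5 makes up 79% of the stretching of the three forming and breaking bonds in the imaginary mode. The charges tell where electrons move: the calculation finds -0.32 e on O5 at the reactant end of the path and -0.46 e on O5 at the transition state. The nitrogen carries -0.07 e on N4 at the reactant end of the path and 0.16 e on N4 at the transition state. Over the whole set, the three forming and breaking bonds have made 45% of their change in bond order on average. On the place of the saddle point along the path, the blind forecast that the transition state would be central holds: the saddle point is central.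

There remains the height of the climb. A convention is needed: unless something else is named, an energy here is an electronic energy at ωB97M-V/def2-TZVP on geometries from B3LYP-D3(BJ)/def2-SVP in the gas phase, and a barrier is counted from the minimum at the reactant end of the path. The two ends of the path are separated by a reaction energy of 3.7 kcal/mol in electronic energy between the minima at the two ends of the path at ωB97M-V/def2-TZVP//B3LYP-D3(BJ)/def2-SVP in the gas phase. The step is uphill between these minima, so the forecaster's guess of a thermodynamic push does not hold in electronic energy at this level. The passage through the ring of four atoms has a barrier in electronic energy above the minimum at the reactant end of the path at ωB97M-V/def2-TZVP//B3LYP-D3(BJ)/def2-SVP in the gas phase that comes to 45.3 kcal/mol. Set against that value, the blind forecast of 38.0 kcal/mol for the barrier in electronic energy above the minimum at the reactant end of the path at ωB97M-V/def2-TZVP//B3LYP-D3(BJ)/def2-SVP in the gas phase came out 7.3 kcal/mol too low.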